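The forecaster's first thought on seeing `n1ccc(/[CH:4]=[CH:5]/C(N)=O)c(Nc2ccc(cc2)N2CCN(CC2)C)c1.[cH:3]1o[cH:2][cH:7][cH:8]1>>c1c(ccc(c1)Nc1c(ccnc1)[C@H:4]1[C@@H:5]([C@H:2]2O[C@@H:3]1[CH:8]=[CH:7]2)C(N)=O)N1CCN(C)CC1` was that the furan should be a poor diene, since the reaction would sacrifice the stabilisation of its ring. Read left to right, the step is a Diels-Alder reaction. The forecaster was given the drawings, the bonds that change, the method and what was asked, but no number.

What can be read off the drawing? C4 and C5 are the alkene carbons of the substrate: C4 bears the pyridine ring and C5 bears the amide group. C3 and C2 are the furan carbons bonded to oxygen. C4-C3 and C5-C2 form, and in the product the oxygen bridges C2 and C3.

What would decide the height of the barrier? The forecaster judged the alkene to be only moderately activated. It reasoned that the amide group would be a weak acceptor, since its nitrogen lone pair would donate into the carbonyl. It expected the pyridine ring to add some acceptor character. The forecaster thought that the neighbouring arylamino group would push electron density back into that ring. The forecaster concluded that the weak activation, the extra substituent on the alkene and the sacrifice in the furan would all weigh on the barrier.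

And how even should the two new bonds be? The forecaster reasoned that the amide group would make C4 the more electrophilic alkene carbon. That should favour a shorter C4-C3 bond. The forecaster expected the pyridine ring to polarise the alkene the other way. The forecaster concluded that these effects would largely offset each other, with C4-C3 slightly the shorter bond.

What has to be known first is the height of the climb. A neural network potential named OrbMol v2 produced the coordinates and energies. The potential was fitted to ωB97M-V with def2-TZVPD. A small network trained on similar steps at the potential's target DFT level corrected both geometries and energies. Barriers count from the isolated molecules, as gas-phase electronic energy. The calculation returns a barrier that comes to 18.3 kcal/mol. The blind guess of 22.0 kcal/mol for the barrier lay 3.7 kcal/mol too high. The barrier belongs to one starting conformer.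

And what of the balance between the two sides? Here the computed figure is a -12.7 kcal/mol reaction energy, between the separated, relaxed molecules of the two sides.

How far have the bonds changed at the saddle point? GFN2-xTB provided both the charges and the Wiberg bond orders. The two forming bonds show a C4-C3 bond order of 0.37 at the saddle and a C5-C2 bond order of 0.37. Between the alkene carbons the structure has a C4-C5 bond order of 1.41. Within the furan ring it has a C3-C8 bond order of 1.31, a C8-C7 bond order of 1.56 and a C7-C2 bond order of 1.29.

Where has the charge gone? The furan has given up electron density at the saddle point, and the substrate has taken up electron density at the transition state.

What length does each new bond reach? The optimised structures have C4-C3 of length 1.57 Å in the path's last minimum and C5-C2 at 1.57 Å at the path's product end.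

That leaves the two distances at the saddle point. The computed structure has a C4-C3 distance of 2.13 Å at the saddle point. The forecast of 2.15 Å for C4-C3 was 0.02 Å too long. For the other forming bond it has C5-C2 measuring 2.09 Å at the saddle. The guess of 2.25 Å for C5-C2 came out 0.16 Å too long. The carbonyl group on the alkene lies under the diene (endo), and the other approach is not told here.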